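The one bond that has to break in `O=[C:1]1[CH:9]=[C:4](C(F)(F)F)[C@H:5]1OC(F)(F)F>>O=[C:1]=[CH:9]/[C:4](C(F)(F)F)=[CH:5]\OC(F)(F)F` is C1-C5, and no bond between separate atoms has to form. C1 is the carbonyl carbon of the four-membered ring, and C5 is the ring carbon that bears the trifluoromethoxy group and a hydrogen. C4 bears the trifluoromethyl group, and C9 bears a hydrogen. In the drawn product, C1-C9 rises to a double bond, C4-C5 rises to a double bond and C9-C4 drops to a single bond. C1 then stands doubly bonded to both its oxygen and C9, in an open chain of four carbons running C1, C9, C4, C5. The step drawn here, read from left to right, is an electrocyclic ring opening of a cyclobutenone to a vinylketene. The saddle point of this opening and the minima on both sides were optimised at B3LYP-D3(BJ)/def2-SVP in the gas phase; every other level below is a single point on those geometries. How high does the saddle point stand above the ring? How far does that number differ from level to level? And how much energy lies between the ring and the open chain?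

What follows is electronic energy at B3LYP-D3(BJ)/def2-SVP in the gas phase, with each barrier counted from the reactant at its lowest located minimum, wherever nothing else is named. Five other levels stand beside the geometry's own, taken here one functional after another. For the first of them, in electronic energy in the gas phase, the change from B3LYP-D3(BJ)/def2-SVP to M06-2X/6-31G(d)//B3LYP-D3(BJ)/def2-SVP raises the barrier, counted from the reactant at its lowest located minimum, by 3.5 kcal/mol. Next, in electronic energy in the gas phase, the change from B3LYP-D3(BJ)/def2-SVP to PBE0-D3(BJ)/def2-TZVP//B3LYP-D3(BJ)/def2-SVP raises the barrier, counted from the reactant at its lowest located minimum, by 2.1 kcal/mol. For the third, in electronic energy in the gas phase, the change from B3LYP-D3(BJ)/def2-SVP to ωB97M-V/def2-TZVP//B3LYP-D3(BJ)/def2-SVP raises the barrier, counted from the reactant at its lowest located minimum, by 3.1 kcal/mol. The last functional comes with two basis sets. With the first basis set, in electronic energy in the gas phase, the change from B3LYP-D3(BJ)/def2-SVP to ωB97X-D/6-311+G(d,p)//B3LYP-D3(BJ)/def2-SVP raises the barrier, counted from the reactant at its lowest located minimum, by 4.2 kcal/mol. With the second, in electronic energy in the gas phase, the change from B3LYP-D3(BJ)/def2-SVP to ωB97X-D/def2-TZVP//B3LYP-D3(BJ)/def2-SVP raises the barrier, counted from the reactant at its lowest located minimum, by 4.1 kcal/mol.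

With the shifts in hand, the barriers themselves come in the same order of levels, opened by the geometry's own. For the opening of the ring, the barrier in electronic energy above the reactant at its lowest located minimum in the gas phase, always with the saddle point and the minima on both sides as optimised at B3LYP-D3(BJ)/def2-SVP, comes to 31.9 kcal/mol at B3LYP-D3(BJ)/def2-SVP, 35.4 kcal/mol at M06-2X/6-31G(d), 34.0 kcal/mol at PBE0-D3(BJ)/def2-TZVP, 35.0 kcal/mol at ωB97M-V/def2-TZVP, 36.1 kcal/mol at ωB97X-D/6-311+G(d,p) and 36.0 kcal/mol at ωB97X-D/def2-TZVP.

Now the other end of the path. Between the ring `O=C1C=C(C(F)(F)F)[C@H]1OC(F)(F)F` and the open chain `O=C=C/C(=C\OC(F)(F)F)C(F)(F)F`, the calculation has a -11.0 kcal/mol reaction energy at B3LYP-D3(BJ)/def2-SVP in the gas phase, in electronic energy, between the reactant and the product, each at its lowest located minimum. In the same order of levels come a -8.1 kcal/mol reaction energy at M06-2X/6-31G(d)//B3LYP-D3(BJ)/def2-SVP in the gas phase, in electronic energy, between the reactant and the product, each at its lowest located minimum and a -7.5 kcal/mol reaction energy at PBE0-D3(BJ)/def2-TZVP//B3LYP-D3(BJ)/def2-SVP in the gas phase, in electronic energy, between the reactant and the product, each at its lowest located minimum. Next stands a -7.7 kcal/mol reaction energy at ωB97M-V/def2-TZVP//B3LYP-D3(BJ)/def2-SVP in the gas phase, in electronic energy, between the reactant and the product, each at its lowest located minimum. The two remaining levels give a -6.6 kcal/mol reaction energy at ωB97X-D/6-311+G(d,p)//B3LYP-D3(BJ)/def2-SVP in the gas phase, in electronic energy, between the reactant and the product, each at its lowest located minimum and a -7.4 kcal/mol reaction energy at ωB97X-D/def2-TZVP//B3LYP-D3(BJ)/def2-SVP in the gas phase, in electronic energy, between the reactant and the product, each at its lowest located minimum.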